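On the board we have `CN(C)[c:4]1[c:11]([O:6][CH2:10][CH:1]=[CH2:8])[cH:7][cH:13][cH:3][cH:5]1`: a benzene ring with an allyl ether oxygen on one carbon and a dimethylamino group on the neighbouring carbon. The product is `CN(C)[C@@:4]1([CH2:8][CH:1]=[CH2:10])[C:11](=[O:6])[CH:7]=[CH:13][CH:3]=[CH:5]1`, a cyclohexadienone whose saturated ring carbon holds both the amino group and the allyl chain. Read from one drawing to the other, O6-C10 breaks and C4-C8 forms, through a boat-shaped transition state.

In e, and in the order reactant end of the path, transition state, product end, the labelled atoms bear these IAO charges, at B3LYP-D3(BJ)/def2-SVP: C4 0.07, 0.08, 0.08; C11 0.17, 0.28, 0.34; O6 -0.37, -0.48, -0.41; C10 -0.04, -0.24, -0.30; C1 -0.13, -0.12, -0.11; C8 -0.28, -0.23, -0.23; C7 -0.16, -0.18, -0.20; C13 -0.15, -0.14, -0.10; C3 -0.14, -0.15, -0.16; C5 -0.18, -0.17, -0.12.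

C10 is the methylene carbon of the allyl group, bonded to the ether oxygen O6 on one side and to the vinyl carbon C1 on the other, and on the way to the transition state C10 has become more negative by 0.20 e: the largest such shift among the labelled atoms. C11 is the ring carbon that carries O6, flanked by C4 and C7, and it is drawn as the carbonyl carbon in the product; on the way to the transition state C11 has become more positive by 0.11 e: the largest such shift among the labelled atoms. Of the whole shift in charge on the labelled atoms the larger part lies before the transition state.

Once more in the order reactant end of the path, transition state, product end, the bonds that change have these Wiberg orders (IAO basis, at B3LYP-D3(BJ)/def2-SVP): C4-C8 0.00, 0.27, 0.93; O6-C10 0.92, 0.08, 0.00; C11-O6 1.01, 1.57, 1.79; C10-C1 1.02, 1.67, 1.96; C4-C11 1.30, 1.05, 0.92; C1-C8 1.97, 1.34, 1.03; C5-C4 1.38, 1.23, 0.99; C11-C7 1.42, 1.14, 1.08; C7-C13 1.42, 1.61, 1.74; C13-C3 1.44, 1.27, 1.13; C3-C5 1.43, 1.57, 1.81.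

We look at the ether bond from O6 to the allyl methylene and at the bond from the terminal vinyl carbon C8 to the amino-bearing ring carbon C4: at the transition state O6-C10, which breaks, has gone through 92% of its change in bond order, the most among the bonds that form or break, and C4-C8, which forms, through 29%, the least. Reactant end of the path, transition state, product end: in that order, the sum of the Wiberg orders of the changing bonds that end at one atom: C10 (O6-C10 and C10-C1): 1.94, 1.75, 1.96, the transition state's the lowest of the three; C11 (C11-O6, C4-C11 and C11-C7): 3.73, 3.76, 3.79, all three within 0.10 of each other.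

For the allyl group to leave O6 and arrive at C4, the calculation gives a 43.9 kcal/mol barrier in electronic energy above the reactant at its lowest located minimum at ωB97M-V/def2-TZVP//B3LYP-D3(BJ)/def2-SVP in the gas phase.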